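You start from the groups on the reacting atoms, in the reaction as drawn: `[N-:1]=[N+:2]=[O:7].CC(C)(C)C[C:4]#[CH:5]>>CC(C)(C)C[c:4]1[o:7][n:2][n:1][cH:5]1`.

As drawn, from left to right, this step is a 1,3-dipolar cycloaddition of nitrous oxide to an alkyne.

What do you see at the alkyne? C4 bears a methylene group, which in turn bears a tert-butyl group, and C5 bears one hydrogen, so this is a terminal alkyne with its substituent on C4. And the other molecule? Nitrous oxide is a chain of three atoms, N1, N2 and O7; the drawing puts a negative charge on N1 and a positive charge on N2, and O7, at the other end, carries no charge. What stands on the right? One molecule with no formal charges: a five-membered ring of two carbons, two nitrogens and one oxygen. Which bonds are new? Two: O7-C4 forms between the oxygen end of the chain and the alkyne carbon with the substituent, and N1-C5 forms between the nitrogen end and the carbon with the hydrogen. Which bonds are gone? None breaks in the drawing. C4-C5 is drawn as a triple bond on the left and as a ring bond on the right. O7-N2 and N2-N1 are both drawn double on the left, and both are ring bonds on the right.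

The geometries, the harmonic frequencies and the energies all come from one level, B3LYP-D3(BJ)/def2-SVP in the gas phase; a reaction energy here is the product side's energy less the reactant side's, taken between the separate, relaxed molecules of the two sides; throughout this class two molecules become one; free energies are for ideal gases at 298.15 K, each species at 1 atm.

This step has an electronic reaction energy of -46.0 kcal/mol; in free energy it stands at -31.4 kcal/mol: a correction of +14.6 kcal/mol.

The entropy term alone comes to +12.1 kcal/mol: the product is one molecule where two moved and turned freely, and that motion is now vibration; zero-point energy and thermal enthalpy make up the other +2.5 kcal/mol of the correction.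

Whatever the class, over 22,021 computed steps in which two molecules become one, the largest with 28 non-hydrogen atoms, the corrections have their median at +18.1 kcal/mol; +16.1 kcal/mol to +19.7 kcal/mol holds four in five; for a similar step of a class not counted here: add 18.1 kcal/mol to its electronic reaction energy; margin 2.0 kcal/mol. That count is mostly of cycloadditions, though, and a whole class of any kind can lie outside its margin, often at about 15 kcal/mol.

Among 56 counted steps of this class the median correction is +15.6 kcal/mol; +14.5 kcal/mol to +16.6 kcal/mol holds four in five; this step lies inside that range.

The finer rule puts the reaction energy in free energy of a further step of the class at its electronic reaction energy plus 15.6 kcal/mol, margin 1.1 kcal/mol (how far that range reaches from its median); both margins are on the correction between the two kinds of energy, neither on the level's own error.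

Worked on this step, the rule by the count of molecules gives -27.9 kcal/mol; computed: -31.4 kcal/mol; 3.5 kcal/mol apart, outside the count's margin of 2.0 kcal/mol.

By the class's rule the estimate is -46.0 kcal/mol plus 15.6 kcal/mol, or -30.4 kcal/mol: a gap of 1.0 kcal/mol to the computed -31.4 kcal/mol, inside that rule's margin of 1.1 kcal/mol; of the two the class's rule lands nearer.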